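The forecaster thought at once of a cycloaddition in which a four-carbon chain and a two-carbon unit close a ring. The drawn structures set the frame. Partner A is `[CH2:4]=[CH:2]/[CH:1]=[CH:3]/C(F)(F)F`, which bears C1, C2, C3 and C4, and partner B is `[CH2:7]=[CH:9]C(N)=O`, which bears C7 and C9. In the first molecule the trifluoromethyl group stands on C3, and C4 is an unsubstituted methylene end. In the second molecule the amide group stands on C9, and C7 is again a methylene end. Two bonds form, C4-C7 and C3-C9, and the product is a six-membered ring that carries the two groups on neighbouring carbons.

The forecaster reasoned that both molecules carry a group that pulls electron density away. It reasoned that no strong pairing of a giving and a taking molecule would result, so that the polarisation should be weak. The barrier was therefore expected to lie above that of a well-paired couple. The forecaster argued that the trifluoromethyl group should add to the climb, since it was thought to weaken the chain's ability to give electrons and to stand at a bonding carbon. On the two new bonds the forecaster reasoned from the substitution. It reasoned that C3-C9 would join the two substituted ends and that C4-C7 would join the two methylene ends. The forecaster judged C7 to be the electron-seeking end of its molecule and C4 the more open end of the chain. C4-C7 was thus expected to be the shorter contact at the saddle point and C3-C9 the longer one. The forecaster concluded that the saddle point would lie centrally between the two sides, since neither molecule was thought to push the other.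

Geometry comes next. In the optimised saddle point the reacting atoms form a ring of six atoms, endo, with the chain s-cis, and the vibrational analysis returns a single imaginary frequency of 443i cm-1. Between the two methylene ends the structure has a C4-C7 distance of 2.10 Å at the transition state. The forecast of 2.15 Å for C4-C7 came out 0.05 Å too long, which counts as a hit. Between the two substituted carbons the calculation finds a C3-C9 distance of 2.42 Å. For this second contact, the forecast of 2.45 Å for C3-C9 came out 0.03 Å too long, which counts as a hit.

The energies need a convention: the level is ωB97M-V/def2-TZVP//B3LYP-D3(BJ)/def2-SVP in the gas phase and the energies are given in electronic energy, unless something else is named; a barrier is counted from the separated molecules. At the level of the geometry itself the climb appears as a barrier in electronic energy above the separated molecules at B3LYP-D3(BJ)/def2-SVP in the gas phase that comes to 7.4 kcal/mol. It can be split into what each molecule pays to reach its shape at the saddle point and what the two get back from each other. On the cost side, the electronic distortion energy of partner B at B3LYP-D3(BJ)/def2-SVP in the gas phase, 9.6 kcal/mol, is smaller than that of partner A, 19.7 kcal/mol. Against this stands an electronic interaction energy of -22.0 kcal/mol between the two distorted partners at the transition state at B3LYP-D3(BJ)/def2-SVP in the gas phase. With the energy refined on the same geometry, the reaction has a barrier in electronic energy above the separated molecules at ωB97M-V/def2-TZVP//B3LYP-D3(BJ)/def2-SVP in the gas phase that comes to 15.7 kcal/mol. As to the height, the blind forecast of 24.0 kcal/mol for the barrier in electronic energy above the separated molecules at ωB97M-V/def2-TZVP//B3LYP-D3(BJ)/def2-SVP in the gas phase came out 8.3 kcal/mol too high.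

There remains the question of how far the bonding has come at the saddle point. A definition is needed here: by bond order is meant the Wiberg bond order in the IAO basis, by charge the IAO charge, at B3LYP-D3(BJ)/def2-SVP. For the new bonds, C4-C7 stands at 44% of its change in bond order at the transition state, and C3-C9 stands at 28% of its change in bond order. On average the two forming bonds stand at 36% of their change in bond order. Concerning the place of the saddle point on the path, the blind forecast that the transition state would be central does not hold: the saddle point is early.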